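`O=c1o[cH:5][c:6](C(F)(F)F)[cH:4][cH:1]1.CC(C)(C)[C:2]#[CH:9]>>CC(C)(C)[C:2]1=[CH:9][C@H:5]2OC(=O)[C@@H:1]1[CH:4]=[C:6]2C(F)(F)F`

`O=c1o[cH:5][c:6](C(F)(F)F)[cH:4][cH:1]1.CS[C:2]#[CH:9]>>CS[C:2]1=[CH:9][C@@H:5]2OC(=O)[C@H:1]1[CH:4]=[C:6]2C(F)(F)F`

Each of the two reactions drawn here, read from left to right, is a Diels-Alder reaction of a 2-pyrone with an alkyne.

Same in the tert-butyl member and the methylthio member: the pyrone. It is a six-membered lactone ring of five carbons and one oxygen, with a carbonyl group on the carbon next to the ring oxygen. Going round from that carbonyl carbon: C1, C4, C6, C5, then the ring oxygen. C1-C4 and C6-C5 are the double bonds of the diene, and C4-C6 is the single bond between them. C6 carries a trifluoromethyl group; C1, C4 and C5 carry one hydrogen each. The partner is a terminal alkyne, C2 triple-bonded to C9, with a hydrogen on C9.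

Two bonds form, C1-C2 and C5-C9, and none breaks as drawn. C1-C4 drops to a single bond, C6-C5 drops to a single bond, C4-C6 rises to a double bond and C2-C9 drops to a double bond.

The one change is the group on C2: tert-butyl, attached through its central carbon, or methylthio, attached through sulfur. It stands directly on a reacting atom, C2 being one end of the new C1-C2 bond.

Each product is a bridged bicyclic lactone. C1 and C5 are the bridgeheads, joined through C4 and C6, through C2 and C9, and through the carbonyl carbon and ring oxygen. The varied group stays on C2.

Each structure is the one optimised in the gas phase, with the solvent model added by a single-point calculation; the zero of both barriers is the separated molecules; at 1.0 kcal/mol or less a gap counts as too close to call; the numbers compared are electronic energies at B3LYP-D3(BJ)/def2-SVP.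

In the gas phase the calculation gives 17.1 kcal/mol for the tert-butyl member and 14.0 kcal/mol for the methylthio member; the methylthio member's is the lower by 3.1 kcal/mol.

The barriers in a conductor-like polarizable continuum model of acetonitrile are 17.8 kcal/mol for the tert-butyl member and 14.2 kcal/mol for the methylthio member, a gap of 3.6 kcal/mol with the methylthio member as the lower.

From the gas phase to the conductor-like model of acetonitrile the tert-butyl member's barrier moves by +0.7 kcal/mol and the methylthio member's by +0.2 kcal/mol; the gap, the methylthio member's barrier less the tert-butyl member's, goes from -3.1 kcal/mol to -3.6 kcal/mol: a move of 0.5 kcal/mol.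

For the 533 pairs counted in this class, which 315 reactions make up, barriers move by 1.2 kcal/mol in the median, gaps by 0.5 kcal/mol, each taken without its sign; in eight of ten pairs the gap moves by 0.9 kcal/mol at most; counted over the 344 pairs whose gap is called in the gas phase: the same order in the conductor-like model of acetonitrile in 308, the other order in none, too close to call in 36; this pair is one of those counted.

Turning to a further pair of the class, carry the gap over from the gas phase to the conductor-like model of acetonitrile unchanged and allow 0.9 kcal/mol, which covers eight cases of ten; a barrier by itself moves by 1.2 kcal/mol in the median, at least twice as far as a gap (0.5 kcal/mol); these numbers leave aside how near the continuum model comes to the truth.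

This pair's gap moves by 0.5 kcal/mol, within the allowance of 0.9 kcal/mol; and the order stands: the lower barrier is the methylthio member's in the gas phase and in the conductor-like model of acetonitrile.

How often such an estimate holds was counted on some computed cases of the class; for further cases it may hold less often.

With the geometries unchanged, a better level, ωB97M-V/def2-TZVP, gives gas-phase barriers of 22.2 kcal/mol for the tert-butyl member and 22.1 kcal/mol for the methylthio member. By those values the two barriers are too close to rank. In acetonitrile, by the same solvent shifts as above, they become 22.9 kcal/mol for the tert-butyl member and 22.3 kcal/mol for the methylthio member, so there the two barriers are too close to rank.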